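A: On seeing the structures, the forecaster thought of a shift of the carboxyl carbon from one carbon to another. It pictured that carbon as a bridge between the two at the transition state.

B: Let me set the pictures side by side. The reactant is `C[C:5]([C:1](=O)[C:7](=O)O)=[CH2:3]` and the product is `C[C:5](=[C:1]=O)[CH2:3][C:7](=O)O`. C7 is the carboxyl carbon, C1 the ketone carbon, C5 the carbon that bears the methyl group, and C3 the terminal methylene carbon. C7-C1 breaks and C3-C7 forms. C3-C5 drops to a single bond, and C5-C1 rises to a double bond. The reacting atoms C1, C5, C3 and C7 make a ring of four at the transition state. What did the forecaster make of the migrating group?

A: The forecaster judged the carboxyl carbon to be a poor bridging group. It reasoned that this carbon has nothing placed to stabilise a bridged arrangement. The forecaster also thought that the product would gain no great stability over the reactant. A demanding thermal rearrangement with a high barrier was therefore expected.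

B: And the look of the transition state?

A: The forecaster assumed that breaking and forming would be synchronous and that the two sides would be close in energy. A central transition state was expected from that. Both partial bonds should then be of like length, with the forming bond expected to be a little longer than the breaking one.

B: Then geometry comes next. What are the two distances?

A: The saddle point of the calculation shows C7-C1 at 2.07 Å and C3-C7 at 2.09 Å at the transition state.

B: How far have the bonds changed there? Say what the measures are, please.

A: For the measures, the charges are IAO charges and the bond orders are of Wiberg's kind, in the IAO basis, at B3LYP-D3(BJ)/def2-SVP on the data set's geometries. The calculation gives a bond order of 0.35 for C7-C1 at the transition state and a bond order of 0.42 for C3-C7. On each one's share: C7-C1 stands at 61% of its change in bond order, and C3-C7 stands at 43% of its change in bond order. On their mean: the two forming and breaking bonds have made 52% of their change in bond order on average.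

B: And the two bonds of the ring that stay bonded?

A: The calculation gives a bond order of 1.33 for C3-C5 and a bond order of 1.39 for C5-C1.

B: Charges on the three carbons around the shift?

A: The calculation finds C7 with a charge of 0.38 e, C3 with a charge of -0.20 e and C1 with a charge of 0.35 e.

B: Now the energies. What is the convention?

A: For everything in kcal/mol, the level is B3LYP-D3/TZVP in the gas phase and the energies are given in electronic energy, unless something else is named; a barrier is counted from the reactant as the data set optimised it on its own. The RGD1 data set gives the energies, at B3LYP-D3/TZVP; ours, on the set's geometries, are the bond orders and charges, at B3LYP-D3(BJ)/def2-SVP; the set assigned the saddle point to this reaction with a trained classifier, and it reports no path followed from it at a DFT level. The data set lists this step in the opposite direction: the side told here as the reactant is the one that it lists as the product, and the barrier told here is counted from the data set's own energies of the saddle point and of that side.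

B: How high is the climb?

A: The calculation gives a barrier of 69.5 kcal/mol in electronic energy at B3LYP-D3/TZVP in the gas phase (above the reactant as the data set optimised it on its own).

B: And the balance between the two sides?

A: The calculation gives a reaction energy of -3.1 kcal/mol in electronic energy at B3LYP-D3/TZVP in the gas phase (between the molecules of the two sides, each as the data set optimised it on its own). For the way back it gives a reverse barrier in electronic energy at B3LYP-D3/TZVP in the gas phase (above the product as the data set optimised it on its own) that comes to 72.7 kcal/mol.

B: Then item by item. The position of the transition state?

A: On the position: the blind forecast that the transition state would be central holds: the transition state is central.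

B: The breaking bond?

A: On C7-C1: the blind forecast of 1.95 Å for C7-C1 at the transition state came out 0.12 Å too short, which counts as a hit.

B: The forming bond?

A: On C3-C7: the forecast of 2.05 Å for C3-C7 came out 0.04 Å too short, which counts as a hit.

B: And the barrier?

A: On the barrier: the blind forecast of 48.0 kcal/mol for the barrier in electronic energy at B3LYP-D3/TZVP in the gas phase (above the reactant as the data set optimised it on its own) came out 21.5 kcal/mol too low.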